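Where between its two ends does the step `O=[C:2]1[CH:4]=[C:9](OC(F)(F)F)[CH2:7]1>>O=[C:2]=[CH:4][C:9](OC(F)(F)F)=[CH2:7]` place its transition state? The step drawn here, read from left to right, is an electrocyclic ring opening of a cyclobutenone to a vinylketene.

The drawn reactant is a four-membered ring holding one carbonyl carbon and one ring double bond. C2 carries the carbonyl oxygen, C7 is a methylene carbon, and C9 bears the trifluoromethoxy group and is bonded to C7. Of the drawn bonds, C2-C7 breaks, and the product is an open chain that runs from the oxygen through C2 and C4 to C9 and ends at the methylene carbon C7. In the drawing, C2-C4 rises to a double bond, C9-C7 rises to a double bond, and C4-C9 drops to a single bond.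

How far has C2-C7 stretched at the saddle point? Have the other ring bonds moved with it? Do the two ends of the breaking bond take up charge alike? And how high does the path climb?

The charges are IAO charges and the bond orders are of Wiberg's kind, in the IAO basis, at B3LYP-D3(BJ)/def2-SVP. The path starts with C2-C7 measuring 1.57 Å at the reactant end of the path and reaches C2-C7 measuring 2.11 Å at the transition state. A bond order of 0.43 for C2-C7 goes with that stretch, and C2-C7 stands at 56% of its change in bond order. The other ring bonds show a bond order of 1.33 for C2-C4, a bond order of 1.31 for C9-C7 and a bond order of 1.36 for C4-C9.

Charge gives the next view of the breaking bond. C2 has a charge of 0.38 e on C2 at the reactant end of the path and then a charge of 0.42 e on C2 at the transition state. C7 holds a charge of -0.31 e on C7 at the reactant end of the path and then a charge of -0.40 e on C7 at the transition state.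

Does anything interrupt the passage between the two ends? The path has a single stage. Taken along that path, where does this geometry stand? This is a central transition state.

What does reaching it cost? Unless something else is named, an energy here is an electronic energy at ωB97M-V/def2-TZVP on geometries from B3LYP-D3(BJ)/def2-SVP in the gas phase and a barrier is counted from the reactant at its lowest located minimum. The calculation gives a 25.8 kcal/mol barrier in electronic energy above the reactant at its lowest located minimum at ωB97M-V/def2-TZVP//B3LYP-D3(BJ)/def2-SVP in the gas phase. Where does the step end? The open chain arrives at a reaction energy of 0.0 kcal/mol in electronic energy between the reactant and the product, each at its lowest located minimum at ωB97M-V/def2-TZVP//B3LYP-D3(BJ)/def2-SVP in the gas phase.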